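The forecaster saw the structures and the bonds that change, and it saw no number of the calculation. The step before it was this: `CCO[C:2]1=[C:3](Cl)[C@@H:7]2CC[C@H:6]1[C:4]2=[O:8]>>CCO[C:2]1=[CH:6]CC[CH:7]=[C:3]1Cl.[C-:4]#[O+:8]`. The step drawn here, read from left to right, is a cheletropic loss of carbon monoxide from a cyclic ketone to a diene.

What does the reactant hold? A six-membered ring runs through C2, C3, C7, two methylene carbons and C6, with a double bond between C2 and C3. The ethoxy group stands on C2 and the chlorine on C3. The carbonyl carbon C4 bridges C6 and C7 and carries O8. Two bonds break, C7-C4 and C6-C4, so C4 leaves with O8 as carbon monoxide. C2-C6 and C7-C3 rise to double bonds, C4-O8 rises to a triple bond, and C3-C2 drops to a single bond.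

What would a reader of these structures forecast? The forecaster expected an easy thermal fragmentation, with the alkene aligned to help the breaking bonds. It reasoned that the gain of conjugation would help as well. The forecaster expected the ethoxy group to lower the barrier. It reasoned that this group would support C6 as C6-C4 lengthened, which is probably mistaken: the group stands on the middle carbon of the allyl unit that would form, and in the reactant it donates to C3. The forecaster thought the chlorine on C3 would do less for C7. On the forecaster's reasoning, C6-C4 should therefore stretch further than C7-C4. The forecaster pictured a central transition state, with both bonds stretched.

How high is the climb? The level is PBE0-D3(BJ)/def2-TZVP//B3LYP-D3(BJ)/def2-SVP in the gas phase and the energies are given in electronic energy, unless something else is named; a barrier is counted from the minimum at the reactant end of the path. The step comes with a 13.7 kcal/mol reaction energy in electronic energy between the minima at the two ends of the path at PBE0-D3(BJ)/def2-TZVP//B3LYP-D3(BJ)/def2-SVP in the gas phase. The calculation gives a barrier of 38.4 kcal/mol in electronic energy above the minimum at the reactant end of the path at PBE0-D3(BJ)/def2-TZVP//B3LYP-D3(BJ)/def2-SVP in the gas phase. The blind forecast of 24.0 kcal/mol for the barrier in electronic energy above the minimum at the reactant end of the path at PBE0-D3(BJ)/def2-TZVP//B3LYP-D3(BJ)/def2-SVP in the gas phase was 14.4 kcal/mol too low.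

How long are the two breaking bonds at the top of that climb? The optimised saddle point has a single imaginary frequency of 495i cm-1. The bridge has C7-C4 measuring 1.54 Å at the reactant end of the path. The saddle point shows C7-C4 measuring 2.09 Å at the transition state. The forecast of 2.08 Å for C7-C4 was 0.01 Å too short, which counts as a hit. Next comes C6-C4 measuring 1.54 Å at the reactant end of the path. The saddle point shows C6-C4 measuring 2.06 Å at the transition state. The forecast of 2.20 Å for C6-C4 was 0.14 Å too long, which counts as a hit.

How far has the whole change come at that point? By bond order is meant the Wiberg bond order in the IAO basis, by charge the IAO charge, at B3LYP-D3(BJ)/def2-SVP. The two breaking bonds carry a bond order of 0.41 for C7-C4 at the transition state and a bond order of 0.42 for C6-C4. In the ring the calculation has a bond order of 1.36 for C7-C3, a bond order of 1.31 for C2-C6 and a bond order of 1.30 for C3-C2. The departing carbonyl has a bond order of 2.19 for C4-O8. Its carbon appears as C4 with a charge of 0.40 e at the reactant end of the path and then as C4 with a charge of 0.18 e at the transition state. Along the path C7-C4 and C6-C4 change together. The path has a single stage, with a synchronicity of 0.99 at the transition state. On average the two breaking bonds stand at 55% of their change in bond order at the transition state. The blind forecast that the transition state would be central holds: the saddle point is central. With the geometries unchanged, a better level, ωB97M-V/def2-TZVP, gives this step a reaction energy of +4.0 kcal/mol.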